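`c1ccc([C:1]#[N+:4][S-:5])cc1.Fc1cccc([CH:3]=[CH2:9])c1`

On the left, a phenyl ring sits on C1 of the nitrile sulfide. That carbon is triply bonded to N4, which bears the formal plus charge and is joined to S5, which bears the formal minus charge. In the alkene, C3 carries a phenyl ring with a fluorine on it, and C9 is a methylene end. The reaction as drawn is `c1ccc([C:1]#[N+:4][S-:5])cc1.Fc1cccc([CH:3]=[CH2:9])c1>>Fc1cccc([C@@H:3]2[S:5][N:4]=[C:1](c3ccccc3)[CH2:9]2)c1`.

Which bonds change in the drawing? C1-C9 forms and S5-C3 forms. C9-C3 drops to a single bond. C1-N4 is drawn triple on the left and double on the right. The product holds a five-membered ring in which sulfur is bonded to nitrogen.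

The step drawn here, read from left to right, is a 1,3-dipolar cycloaddition of a nitrile sulfide to an alkene.

How high is the saddle point on the way to this ring, and which number is meant when somebody says "the barrier"?

The level is ωB97M-V/def2-TZVP//B3LYP-D3(BJ)/def2-SVP in the gas phase, the energies are given in electronic energy and a barrier is counted from the separated molecules, unless something else is named. On this footing the calculation finds a barrier that comes to 7.9 kcal/mol in electronic energy above the separated molecules at ωB97M-V/def2-TZVP//B3LYP-D3(BJ)/def2-SVP in the gas phase.

What does zero-point energy do to that number? The saddle point then has a barrier that comes to 8.7 kcal/mol in electronic energy with zero-point energy above the separated molecules at ωB97M-V/def2-TZVP//B3LYP-D3(BJ)/def2-SVP in the gas phase. Going from electronic energy to electronic energy with zero-point energy at B3LYP-D3(BJ)/def2-SVP in the gas phase moves the barrier, counted from the separated molecules, by 0.8 kcal/mol: the two values count as about the same.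

And enthalpy? This kind of energy brings a barrier that comes to 8.4 kcal/mol in enthalpy above the separated molecules at ωB97M-V/def2-TZVP//B3LYP-D3(BJ)/def2-SVP in the gas phase. Going from electronic energy to enthalpy at B3LYP-D3(BJ)/def2-SVP in the gas phase moves the barrier, counted from the separated molecules, by 0.5 kcal/mol: the two values count as about the same.

What happens on the step to free energy? Next comes a barrier that comes to 20.8 kcal/mol in free energy (harmonic, 1 atm) above the separated molecules at ωB97M-V/def2-TZVP//B3LYP-D3(BJ)/def2-SVP in the gas phase. Going from electronic energy to free energy (harmonic, 1 atm) at B3LYP-D3(BJ)/def2-SVP in the gas phase raises the barrier, counted from the separated molecules, by 12.9 kcal/mol.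

Does the treatment of the low modes matter for this free energy? The computed value is a barrier that comes to 22.3 kcal/mol in free energy (low modes after Grimme, 1 atm) above the separated molecules at ωB97M-V/def2-TZVP//B3LYP-D3(BJ)/def2-SVP in the gas phase. Going from electronic energy to free energy (low modes after Grimme, 1 atm) at B3LYP-D3(BJ)/def2-SVP in the gas phase raises the barrier, counted from the separated molecules, by 14.4 kcal/mol.

One choice remains, the standard state. The standard state of a free energy for dissolved molecules is a reference in which every species stands at a fixed amount of substance per volume of liquid, in place of a fixed gas pressure.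

With that reference, the saddle point has a barrier that comes to 18.9 kcal/mol in free energy (harmonic, 1 M) above the separated molecules at ωB97M-V/def2-TZVP//B3LYP-D3(BJ)/def2-SVP in the gas phase. Going from electronic energy to free energy (harmonic, 1 M) at B3LYP-D3(BJ)/def2-SVP in the gas phase raises the barrier, counted from the separated molecules, by 11.0 kcal/mol.

With the low modes treated as before, the calculation arrives at a barrier that comes to 20.4 kcal/mol in free energy (low modes after Grimme, 1 M) above the separated molecules at ωB97M-V/def2-TZVP//B3LYP-D3(BJ)/def2-SVP in the gas phase. Going from electronic energy to free energy (low modes after Grimme, 1 M) at B3LYP-D3(BJ)/def2-SVP in the gas phase raises the barrier, counted from the separated molecules, by 12.5 kcal/mol.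

Where does the step lead?

The step ends with a reaction energy that comes to -41.5 kcal/mol in electronic energy between the minima at the two ends of the path at ωB97M-V/def2-TZVP//B3LYP-D3(BJ)/def2-SVP in the gas phase.

The same path has a reaction energy that comes to -31.5 kcal/mol in electronic energy between the minima at the two ends of the path at B3LYP-D3(BJ)/def2-SVP in the gas phase.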